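Question: for the step `Clc1cccc([C:3]2=[CH:4][C:6](=[O:2])[C:1](=[O:8])[O:5]2)c1>>Clc1cccc([C:3]([CH:4]=[C:6]=[O:2])=[O:5])c1.[C-:1]#[O+:8]`, which bonds change in what sequence, and how high is the barrier?

C1 carries the doubly bonded oxygen O8 and is bonded to the ring oxygen O5 on one side and to C6 on the other. C6 carries the doubly bonded oxygen O2 and is bonded to C4, which bears one hydrogen. C4 is double-bonded to C3, and C3 bears the chlorophenyl group and closes back onto O5. The drawn reactant has a five-membered ring. The step drawn here, read from left to right, is a loss of carbon monoxide from a furan-2,3-dione to an alpha-oxoketene. O5-C1 and C1-C6 break, and C1 departs with O8 as carbon monoxide. In the same step O5-C3 rises to a double bond, C6-C4 rises to a double bond, C1-O8 rises to a triple bond and C4-C3 drops to a single bond.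

From the structures one would expect O5-C1 to lengthen first, because the lone pair on O5 could push into C3 and start the new carbonyl group there. The forecaster reasoned that breaking C1-C6 first would leave a poorly stabilized fragment. It expected C1-C6 to let go next in one continuous motion through a single transition state, with no open-chain intermediate. The transition state should sit roughly midway, with O5-C1 largely broken and C1-C6 partly broken. The forecaster judged that the cost of breaking two bonds at C1 would set the height of the barrier.

For the path, energies are given in electronic energy at B3LYP-D3(BJ)/def2-SVP in the gas phase, unless something else is named, and a barrier is counted from the minimum at the reactant end of the path. The bond orders are of Wiberg's kind, in the IAO basis. Take the two bonds at C1: 3% into the stretch of the path in which the bonds change, the electronic energy at B3LYP-D3(BJ)/def2-SVP in the gas phase stands at 6.0 kcal/mol above the minimum at the reactant end of the path; O5-C1 is 1.49 Å long (bond order 0.86), C1-C6 is 1.62 Å long (0.83).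

Where does the transition state lie? The transition state lies at 49% of the stretch of the path in which the bonds change. The blind forecast that the transition state would be central does not hold: judged by how far the bond changes have come at the transition state, 67% on average (under 40% early, over 60% late), the transition state is late; the per cent of the stretch says where it lies on the way, which is another measure.

How high is the climb to it? The calculation finds a barrier of 27.7 kcal/mol in electronic energy above the minimum at the reactant end of the path at ωB97M-V/def2-TZVP//B3LYP-D3(BJ)/def2-SVP in the gas phase. Along the path itself it finds a barrier of 28.0 kcal/mol in electronic energy above the minimum at the reactant end of the path at B3LYP-D3(BJ)/def2-SVP in the gas phase. The blind forecast of 31.0 kcal/mol for the barrier in electronic energy above the minimum at the reactant end of the path at B3LYP-D3(BJ)/def2-SVP in the gas phase was 3.0 kcal/mol too high.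

Do O5-C1 and C1-C6 change together or one after the other? The blind forecast that O5-C1 would change before C1-C6 along the path holds: along the path C1-C6 lags behind O5-C1. For the carbon-oxygen bond, O5-C1 reaches half of its change at 26% of the stretch of the path in which the bonds change. For the carbon-carbon bond, C1-C6 reaches half of its change at 43% of that stretch. As for the course of the whole change, the blind forecast that the path would run in one stage holds: along the path the bonds change in one stage.

Beyond the transition state, look again at C1: 74% into the stretch of the path in which the bonds change, the electronic energy at B3LYP-D3(BJ)/def2-SVP in the gas phase stands at 25.7 kcal/mol above the minimum at the reactant end of the path; O5-C1 is 2.30 Å long (bond order 0.12), C1-C6 is 2.40 Å long (0.13). The point at 74% of that stretch is not the path's end: its energy stands 7.0 kcal/mol above the minimum at the product end of the path. The calculation gives a reaction energy in electronic energy between the minima at the two ends of the path at B3LYP-D3(BJ)/def2-SVP in the gas phase that comes to 18.7 kcal/mol.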